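What sits on the reacting atoms? In `C[C:9](C)=[S+:4][O-:7]`, C9 carries two methyl groups and is double-bonded to S4, which bears O7, with a formal plus charge on S4 and a formal minus charge on O7. The alkyne `[CH:2]#[C:3]C(C)=O` has the acetyl group on C3 and a hydrogen on C2. C9-C3 and O7-C2 are the new bonds, and they close the five-membered ring of `CC(=O)[C:3]1=[CH:2][O:7][S:4][C:9]1(C)C`. C9-S4 drops to a single bond, and C3-C2 drops to a double bond.

What should the structures lead one to expect? The forecaster reasoned that the ketone would speed the addition by making the alkyne electron-poor. It also expected a cost where the two methyl groups on C9 approach the acetyl group on C3. The forecaster argued that bending the alkyne at both carbons should add to the barrier. The forecaster thought the sulfur too large and soft to sit well in a compact transition state. The forecaster expected the exchange of a triple bond and a carbon-sulfur double bond for two sigma bonds to release much energy, and it expected the sulfur-oxygen single bond and the ring to pull back some of that gain.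

Before any figure means anything, its terms must be fixed: barriers are counted from the separated molecules; unless something else is named they are given in electronic energy, in the gas phase, at ωB97M-V/def2-TZVP//B3LYP-D3(BJ)/def2-SVP. On that footing, the calculation gives a 17.1 kcal/mol barrier in electronic energy above the separated molecules at ωB97M-V/def2-TZVP//B3LYP-D3(BJ)/def2-SVP in the gas phase. For the climb itself, the blind forecast of 18.0 kcal/mol for the barrier in electronic energy above the separated molecules at ωB97M-V/def2-TZVP//B3LYP-D3(BJ)/def2-SVP in the gas phase came out 0.9 kcal/mol too high, which counts as a hit. What separates the two ends of the step? The computed answer is a reaction energy of -54.9 kcal/mol in electronic energy between the separate, relaxed molecules of the two sides at ωB97M-V/def2-TZVP//B3LYP-D3(BJ)/def2-SVP in the gas phase. The blind forecast of -33.0 kcal/mol for the reaction energy in electronic energy between the separate, relaxed molecules of the two sides at ωB97M-V/def2-TZVP//B3LYP-D3(BJ)/def2-SVP in the gas phase came out 21.9 kcal/mol too high.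

Is a bare electronic energy the barrier one wants? The first correction yields an 18.4 kcal/mol barrier in electronic energy with zero-point energy above the separated molecules at ωB97M-V/def2-TZVP//B3LYP-D3(BJ)/def2-SVP in the gas phase. Next comes a 17.7 kcal/mol barrier in enthalpy above the separated molecules at ωB97M-V/def2-TZVP//B3LYP-D3(BJ)/def2-SVP in the gas phase. The thermal treatment then arrives at a 31.3 kcal/mol barrier in free energy (harmonic, 1 atm) above the separated molecules at ωB97M-V/def2-TZVP//B3LYP-D3(BJ)/def2-SVP in the gas phase. Does the handling of low modes matter? With that handling changed, the figure stands at a 32.1 kcal/mol barrier in free energy (low modes after Grimme, 1 atm) above the separated molecules at ωB97M-V/def2-TZVP//B3LYP-D3(BJ)/def2-SVP in the gas phase.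

A standard state says at which concentration each molecule is counted, and for dissolved molecules that is the molar scale rather than a gas pressure. On this scale, the harmonic treatment comes to a 29.4 kcal/mol barrier in free energy (harmonic, 1 M) above the separated molecules at ωB97M-V/def2-TZVP//B3LYP-D3(BJ)/def2-SVP in the gas phase, and the other treatment comes to a 30.2 kcal/mol barrier in free energy (low modes after Grimme, 1 M) above the separated molecules at ωB97M-V/def2-TZVP//B3LYP-D3(BJ)/def2-SVP in the gas phase.

Is the figure tied to the method? The barrier in electronic energy above the separated molecules in the gas phase, always with the saddle point and the minima on both sides as optimised at B3LYP-D3(BJ)/def2-SVP, comes to 4.4 kcal/mol at B3LYP-D3(BJ)/def2-SVP, 10.5 kcal/mol at M06-2X/6-311+G(d,p), 7.9 kcal/mol at M06-2X/6-31G(d), 13.6 kcal/mol at ωB97X-D/6-311+G(d,p) and 17.1 kcal/mol at ωB97M-V/def2-TZVP. Step by step, going from B3LYP-D3(BJ)/def2-SVP to M06-2X/6-31G(d)//B3LYP-D3(BJ)/def2-SVP, in electronic energy in the gas phase, raises the barrier, counted from the separated molecules, by 3.5 kcal/mol. Next, going from B3LYP-D3(BJ)/def2-SVP to M06-2X/6-311+G(d,p)//B3LYP-D3(BJ)/def2-SVP, in electronic energy in the gas phase, raises the barrier, counted from the separated molecules, by 6.1 kcal/mol. Finally, going from B3LYP-D3(BJ)/def2-SVP to ωB97X-D/6-311+G(d,p)//B3LYP-D3(BJ)/def2-SVP, in electronic energy in the gas phase, raises the barrier, counted from the separated molecules, by 9.2 kcal/mol.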